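`C[C:7]1=[C:10](c2ccccc2F)[CH2:11][CH:4]=[CH:8][CH2:9]1`

Look first at the ring you are given. C9 and C11 are its two saturated carbons, and they hold H9 and H11. C9 sits next to C7, which carries a methyl group. C11 sits next to C10, which carries an ortho-fluorophenyl group. The double bonds are drawn at C10-C7 and C8-C4.

Here is the step: `C[C:7]1=[C:10](c2ccccc2F)[CH2:11][CH:4]=[CH:8][CH2:9]1>>C[c:7]1[c:10](-c2ccccc2F)[cH:11][cH:4][cH:8][cH:9]1.[H][H]`.

The step drawn here, read from left to right, is a loss of dihydrogen from a cyclohexa-1,4-diene to an arene.

Which bonds are involved? H11-C11 and C9-H9 break, and H11-H9 forms. What might you foresee from the drawing alone? The forecaster pictured the two hydrogens leaving in one cyclic shift of six electrons. It reasoned that two strong carbon-hydrogen bonds would have to weaken substantially before the ring could profit. The forecaster judged that the methyl and fluorophenyl groups would have a small influence on the barrier because they sat on the alkene carbons. For the overall balance, the forecaster expected the new arene ring to carry the step downhill. It also reasoned, mistakenly, that trading two carbon-hydrogen bonds and two alkene pi bonds for the bond in dihydrogen would roughly balance; those bonds together far outweigh the bond in dihydrogen, and the tally leaves out the pi bonds of the new arene.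

Now to the calculation. Barriers are counted from the reactant at its lowest located minimum; unless something else is named they are given in electronic energy, in the gas phase, at ωB97M-V/def2-TZVP//B3LYP-D3(BJ)/def2-SVP. How high is the climb? Your starting figure is a 49.7 kcal/mol barrier in electronic energy above the reactant at its lowest located minimum at ωB97M-V/def2-TZVP//B3LYP-D3(BJ)/def2-SVP in the gas phase. The blind forecast of 44.0 kcal/mol for the barrier in electronic energy above the reactant at its lowest located minimum at ωB97M-V/def2-TZVP//B3LYP-D3(BJ)/def2-SVP in the gas phase lies 5.7 kcal/mol under the calculated value.

What happens when you leave the bare electronic energy? The next entry is a 45.3 kcal/mol barrier in electronic energy with zero-point energy above the reactant at its lowest located minimum at ωB97M-V/def2-TZVP//B3LYP-D3(BJ)/def2-SVP in the gas phase. For enthalpy you have a 44.8 kcal/mol barrier in enthalpy above the reactant at its lowest located minimum at ωB97M-V/def2-TZVP//B3LYP-D3(BJ)/def2-SVP in the gas phase. Free energy enters as a 46.1 kcal/mol barrier in free energy (harmonic, 1 atm) above the reactant at its lowest located minimum at ωB97M-V/def2-TZVP//B3LYP-D3(BJ)/def2-SVP in the gas phase.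

What is the treatment of low modes after Grimme? It gives each vibration an entropy between that of a harmonic oscillator and that of a free rotor, closer to the rotor the softer the vibration, and all other terms stay harmonic. Treated that way, the step shows a 45.8 kcal/mol barrier in free energy (low modes after Grimme, 1 atm) above the reactant at its lowest located minimum at ωB97M-V/def2-TZVP//B3LYP-D3(BJ)/def2-SVP in the gas phase. And the standard state? You then have a 46.1 kcal/mol barrier in free energy (harmonic, 1 M) above the reactant at its lowest located minimum at ωB97M-V/def2-TZVP//B3LYP-D3(BJ)/def2-SVP in the gas phase, and beside it a 45.8 kcal/mol barrier in free energy (low modes after Grimme, 1 M) above the reactant at its lowest located minimum at ωB97M-V/def2-TZVP//B3LYP-D3(BJ)/def2-SVP in the gas phase.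

Now keep the geometries and vary the level. On the geometries optimised at B3LYP-D3(BJ)/def2-SVP, the saddle point's and those of the minima on both sides, the barrier in electronic energy above the reactant at its lowest located minimum in the gas phase comes to 45.7 kcal/mol at B3LYP-D3(BJ)/def2-SVP, 50.2 kcal/mol at M06-2X/def2-TZVP, 45.7 kcal/mol at PBE0-D3(BJ)/def2-TZVP and 49.7 kcal/mol at ωB97M-V/def2-TZVP. Take two of these against the level of the geometries. Set against B3LYP-D3(BJ)/def2-SVP, M06-2X/def2-TZVP//B3LYP-D3(BJ)/def2-SVP raises the barrier, counted from the reactant at its lowest located minimum, by 4.5 kcal/mol, both in electronic energy in the gas phase. Set against B3LYP-D3(BJ)/def2-SVP, PBE0-D3(BJ)/def2-TZVP//B3LYP-D3(BJ)/def2-SVP moves the barrier, counted from the reactant at its lowest located minimum, by 0.1 kcal/mol, which counts as about the same, both in electronic energy in the gas phase.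

Where does the step lead? The path ends at a reaction energy of 1.3 kcal/mol in electronic energy between the minima at the two ends of the path at ωB97M-V/def2-TZVP//B3LYP-D3(BJ)/def2-SVP in the gas phase. Beside it stands a reaction energy of -1.9 kcal/mol in electronic energy between the minima at the two ends of the path at B3LYP-D3(BJ)/def2-SVP in the gas phase. Then comes a reaction energy of 1.6 kcal/mol in electronic energy between the separate, relaxed molecules of the two sides at ωB97M-V/def2-TZVP//B3LYP-D3(BJ)/def2-SVP in the gas phase. The blind forecast of -9.0 kcal/mol for the reaction energy in electronic energy between the separate, relaxed molecules of the two sides at ωB97M-V/def2-TZVP//B3LYP-D3(BJ)/def2-SVP in the gas phase lies 10.6 kcal/mol under the calculated value.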